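Student: when somebody quotes the barrier of this rearrangement, which number is meant?

Start with the structures. The reactant `C/[CH:8]=[CH:9]/[CH2:1][CH2:2]/[CH:5]=[CH:3]/c1ccoc1` is a chain with two double bonds. C8 carries a methyl group, C3 carries a furyl ring, and between the two alkenes lie the methylene carbons C1 and C2. In the product `C[C@@H:8]([CH:9]=[CH2:1])[C@@H:3](c1ccoc1)[CH:5]=[CH2:2]` C8 and C3 are neighbours, each a stereocentre, and each holds a vinyl group. So C8-C3 forms and C1-C2 breaks. C8-C9 drops to a single bond and C5-C3 drops to a single bond, while C9-C1 rises to a double bond and C2-C5 rises to a double bond. At the transition state the reacting atoms form a ring of six atoms, a chair.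

What would one say from the drawings alone? The forecaster reasoned that the product gives up the conjugation of one alkene with the furan ring and the alkyl substitution of the other. It therefore expected the product to lie above the reactant in energy. For the barrier, the forecaster thought that the two end groups would stabilise the termini at the transition state. It also reasoned that an energy-consuming step should push the barrier back up.

Now a convention is needed: barriers are counted from the reactant at its lowest located minimum; unless something else is named they are given in electronic energy, in the gas phase, at ωB97M-V/def2-TZVP//B3LYP-D3(BJ)/def2-SVP. For the chair saddle point the calculation gives a barrier of 40.0 kcal/mol in electronic energy above the reactant at its lowest located minimum at ωB97M-V/def2-TZVP//B3LYP-D3(BJ)/def2-SVP in the gas phase. On the height of the climb, the blind forecast of 33.0 kcal/mol for the barrier in electronic energy above the reactant at its lowest located minimum at ωB97M-V/def2-TZVP//B3LYP-D3(BJ)/def2-SVP in the gas phase lies 7.0 kcal/mol under the calculated value. The two sides of the reaction differ by a reaction energy in electronic energy between the separate, relaxed molecules of the two sides at ωB97M-V/def2-TZVP//B3LYP-D3(BJ)/def2-SVP in the gas phase that comes to 5.4 kcal/mol. The blind forecast of 11.0 kcal/mol for the reaction energy in electronic energy between the separate, relaxed molecules of the two sides at ωB97M-V/def2-TZVP//B3LYP-D3(BJ)/def2-SVP in the gas phase lies 5.6 kcal/mol over the calculated value.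

That same saddle point has other barriers, all of them correct answers to your question. Keeping the geometries and changing only the method is the variation available here: with the saddle point and the minima on both sides kept as optimised at B3LYP-D3(BJ)/def2-SVP, the barrier in electronic energy above the reactant at its lowest located minimum in the gas phase comes to 34.4 kcal/mol at B3LYP-D3(BJ)/def2-SVP, 38.2 kcal/mol at M06-2X/def2-TZVP, 36.3 kcal/mol at PBE0-D3(BJ)/def2-TZVP, 40.2 kcal/mol at ωB97X-D/6-311+G(d,p) and 40.0 kcal/mol at ωB97M-V/def2-TZVP. Each can be set against the geometry's own method. In the calculation, going from B3LYP-D3(BJ)/def2-SVP to PBE0-D3(BJ)/def2-TZVP//B3LYP-D3(BJ)/def2-SVP, in electronic energy in the gas phase, raises the barrier, counted from the reactant at its lowest located minimum, by 1.9 kcal/mol. Next, going from B3LYP-D3(BJ)/def2-SVP to M06-2X/def2-TZVP//B3LYP-D3(BJ)/def2-SVP, in electronic energy in the gas phase, raises the barrier, counted from the reactant at its lowest located minimum, by 3.9 kcal/mol. Finally, going from B3LYP-D3(BJ)/def2-SVP to ωB97X-D/6-311+G(d,p)//B3LYP-D3(BJ)/def2-SVP, in electronic energy in the gas phase, raises the barrier, counted from the reactant at its lowest located minimum, by 5.8 kcal/mol.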